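A: Start with the ring as drawn in `O=[c:1]1[o:2][c:6](-c2ccco2)[n:9][s:8]1`. It has five atoms: C1, O2, C6, N9 and S8. C1 carries the exocyclic carbonyl oxygen, C6 carries a furan ring, and N9 and S8 carry no substituent.

B: Which bonds have to change?

A: Two ring bonds break: C6-O2 and S8-C1. C1 and O2 leave with the carbonyl oxygen as `O=[C:1]=[O:2]`, and C1-O2 rises to a double bond. C6, N9 and S8 stay on the furan ring as `[S-:8][N+:9]#[C:6]c1ccco1`, drawn with a triple bond at C6-N9.

B: What would one have expected for the barrier from those structures alone?

A: The forecaster reasoned that a very stable leaving molecule would ease the barrier. It also expected the furan ring to help by conjugating with the developing triple bond.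

B: And the energy of the whole step?

A: The forecaster judged that the cost of the product dipole and the gain from carbon dioxide would nearly cancel. It expected the furan ring to tip the balance slightly toward a release of energy.

B: Fix the convention before we take any figures.

A: For everything that comes next, barriers are counted from the reactant at its lowest located minimum; unless something else is named they are given in electronic energy, in the gas phase, at ωB97M-V/def2-TZVP//B3LYP-D3(BJ)/def2-SVP.

B: Then how high is the saddle point?

A: The calculation finds a barrier in electronic energy above the reactant at its lowest located minimum at ωB97M-V/def2-TZVP//B3LYP-D3(BJ)/def2-SVP in the gas phase that comes to 43.3 kcal/mol. The blind forecast of 32.0 kcal/mol for the barrier in electronic energy above the reactant at its lowest located minimum at ωB97M-V/def2-TZVP//B3LYP-D3(BJ)/def2-SVP in the gas phase lies 11.3 kcal/mol under the calculated value.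

B: And the separated products?

A: For the overall step, the computed value is a 21.8 kcal/mol reaction energy in electronic energy between the separate, relaxed molecules of the two sides at ωB97M-V/def2-TZVP//B3LYP-D3(BJ)/def2-SVP in the gas phase. The blind forecast of -4.0 kcal/mol for the reaction energy in electronic energy between the separate, relaxed molecules of the two sides at ωB97M-V/def2-TZVP//B3LYP-D3(BJ)/def2-SVP in the gas phase lies 25.8 kcal/mol under the calculated value.

B: Now take the same saddle point through the kinds of energy.

A: First comes a barrier in electronic energy with zero-point energy above the reactant at its lowest located minimum at ωB97M-V/def2-TZVP//B3LYP-D3(BJ)/def2-SVP in the gas phase that comes to 41.2 kcal/mol. Next stands a barrier in enthalpy above the reactant at its lowest located minimum at ωB97M-V/def2-TZVP//B3LYP-D3(BJ)/def2-SVP in the gas phase that comes to 41.8 kcal/mol.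

B: Remind me what the free energy of activation is.

A: It is the height of the saddle point above the reactant that enters the rate constant of the step. The harmonic treatment gives a barrier in free energy (harmonic, 1 atm) above the reactant at its lowest located minimum at ωB97M-V/def2-TZVP//B3LYP-D3(BJ)/def2-SVP in the gas phase that comes to 39.3 kcal/mol. With the Grimme treatment, the calculation arrives at a barrier in free energy (low modes after Grimme, 1 atm) above the reactant at its lowest located minimum at ωB97M-V/def2-TZVP//B3LYP-D3(BJ)/def2-SVP in the gas phase that comes to 40.1 kcal/mol.

B: And the standard state?

A: Harmonic modes give a barrier in free energy (harmonic, 1 M) above the reactant at its lowest located minimum at ωB97M-V/def2-TZVP//B3LYP-D3(BJ)/def2-SVP in the gas phase that comes to 39.3 kcal/mol. Grimme's low modes give a barrier in free energy (low modes after Grimme, 1 M) above the reactant at its lowest located minimum at ωB97M-V/def2-TZVP//B3LYP-D3(BJ)/def2-SVP in the gas phase that comes to 40.1 kcal/mol.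

B: What do other levels make of the same structures?

A: Keeping the structures of the saddle point and of the minima on both sides as B3LYP-D3(BJ)/def2-SVP gave them, the barrier in electronic energy above the reactant at its lowest located minimum in the gas phase is 35.1 kcal/mol at B3LYP-D3(BJ)/def2-SVP, 36.1 kcal/mol at B3LYP/6-31G(d), 35.8 kcal/mol at B3LYP-D3(BJ)/6-31G(d), 42.9 kcal/mol at ωB97X-D/def2-TZVP and 43.3 kcal/mol at ωB97M-V/def2-TZVP.

B: Counted against the level of the geometry?

A: Going from B3LYP-D3(BJ)/def2-SVP to B3LYP/6-31G(d)//B3LYP-D3(BJ)/def2-SVP, in electronic energy in the gas phase, moves the barrier, counted from the reactant at its lowest located minimum, by 1.0 kcal/mol, which counts as about the same. Next, going from B3LYP-D3(BJ)/def2-SVP to B3LYP-D3(BJ)/6-31G(d)//B3LYP-D3(BJ)/def2-SVP, in electronic energy in the gas phase, moves the barrier, counted from the reactant at its lowest located minimum, by 0.7 kcal/mol, which counts as about the same. Finally, going from B3LYP-D3(BJ)/def2-SVP to ωB97X-D/def2-TZVP//B3LYP-D3(BJ)/def2-SVP, in electronic energy in the gas phase, raises the barrier, counted from the reactant at its lowest located minimum, by 7.8 kcal/mol.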